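Which bonds have to be made and broken in `N#CC/[CH:3]=[CH:1]/[CH:7]=[CH:5]/CCCC[CH:2]=[CH2:6]>>N#CC[C@@H:3]1[CH2:6][C@H:2]2CCCC[C@@H:5]2[CH:7]=[CH:1]1`?

The step drawn here, read from left to right, is an intramolecular Diels-Alder reaction.

Two new bonds have to be made: C5-C2 forms and C3-C6 forms. No bond breaks outright. C7-C1 rises to a double bond. C5-C7 drops to a single bond. C1-C3 drops to a single bond. C2-C6 drops to a single bond.

Which atoms of the reactant carry these changes? The reactant is a single open chain. Its diene is the run of four carbons C3, C1, C7 and C5, with double bonds between C3 and C1 and between C7 and C5, and a single bond between C1 and C7. Its dienophile is the terminal alkene at the far end of the chain, made up of C2 and C6.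

What links the two parts? A tether of four methylene groups runs from C5 to C2. The new bond C5-C2 therefore joins the two ends of that tether, and C3-C6 joins the two remaining ends.

What sits at the reacting atoms? C3 bears one hydrogen and a cyanomethyl group, a methylene that carries the cyano group. C1 and C7 bear one hydrogen each. C5 and C2 each bear one hydrogen and one end of the tether. C6 is a methylene end with two hydrogens.

What is new in the product? Two six-membered rings now share the C5-C2 bond. One ring consists of C5, C2 and the four tether carbons. The other holds C3, C6, C2, C5, C7 and C1, with its one double bond at C7-C1. The cyanomethyl group stays on C3, and C3, C2 and C5 are drawn as three new stereocentres.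

Both barriers count from the reactant at its lowest located minimum, at B3LYP-D3(BJ)/def2-SVP, with geometries and harmonic frequencies of that level, as an ideal gas at 298.15 K and 1 atm; in this class one molecule passes through the saddle point.

From electronic to Gibbs free energy a barrier adds three changes: zero-point energy, thermal enthalpy, and entropy times minus the temperature.

The barrier goes from 20.0 kcal/mol in electronic energy to 25.1 kcal/mol in free energy: by +5.1 kcal/mol.

By itself the entropy term is +5.5 kcal/mol: on one molecule's way to the saddle point, translation and nearly all rotation stay as they were.

338 reactions counted for the class: a median correction of +4.1 kcal/mol, four in five between +2.8 kcal/mol and +5.1 kcal/mol; here it lies at the upper end of that range.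

What to try on a further reaction of the class: add 4.1 kcal/mol, allow a margin of 1.3 kcal/mol; at least four cases in five stayed inside that.

20.0 kcal/mol plus 4.1 kcal/mol makes 24.1 kcal/mol; computed: 25.1 kcal/mol; the gap, 1.0 kcal/mol, lies inside the margin.

How often such an estimate holds was counted on some computed cases of the class; for further cases it may hold less often.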